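Student: When these two molecules join into a ring, does one of the new bonds get there ahead of the other?

Tutor: How far has each new bond come at the top of the barrier? Let us start from the drawing: `C/[N:2]=[N+:5](\C)[N-:7]C(=O)C(F)(F)F.FC(F)(F)[C:1]#[CH:9]>>C[N:2]1[N:5](C)[N:7](C(=O)C(F)(F)F)[CH:9]=[C:1]1C(F)(F)F`.

The step drawn here, read from left to right, is a 1,3-dipolar cycloaddition of an azimine to an alkyne.

Partner A is `C/[N:2]=[N+:5](\C)[N-:7]C(=O)C(F)(F)F`, which bears N2, N5 and N7, and partner B is `[CH:9]#[C:1]C(F)(F)F`, which bears C1 and C9.

Read partner A along its chain of three nitrogens. N2 carries a methyl group and a double bond to N5. N5 carries the second methyl group and a formal positive charge. N7 carries a formal negative charge and the trifluoroacetyl group. In partner B, a triple bond joins C1, which carries the trifluoromethyl group, to C9, which carries a hydrogen.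

Now compare the two sides. N2-C1 and N7-C9 form. The new ring has five atoms. C1-C9 drops to a double bond, and N2-N5 drops to a single bond.

Each new bond has a different pair of atoms, and the two fluorinated groups sit at different ends. Are the two new bonds equally long at the saddle point? The optimised structure has N2-C1 at 2.18 Å and N7-C9 at 2.11 Å at the transition state.

Distances alone leave open how much bonding has developed, and for that we need a measure: bond orders are Wiberg bond orders in the IAO basis and charges are IAO charges, at B3LYP-D3(BJ)/def2-SVP. At this point on the path we find a bond order of 0.32 for N2-C1 at the transition state and a bond order of 0.33 for N7-C9. Here, then, is the answer to your question: N7-C9 and N2-C1 are about equally far along at the transition state.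

What about the bonds that already exist? The saddle point has a bond order of 2.47 for C1-C9 at the transition state, a bond order of 1.38 for N2-N5 and a bond order of 1.23 for N5-N7.

Where does this point lie between the two ends? On average the two forming bonds stand at 30% of their change in bond order, and this is an early transition state.

Which partner gives electrons as the ring closes? Partner A has given up 0.06 e of charge at the transition state, and partner B has taken up 0.06 e of charge at the transition state.

Now for the energies. What follows is electronic energy at ωB97M-V/def2-TZVP on geometries from B3LYP-D3(BJ)/def2-SVP in the gas phase wherever nothing else is named, with each barrier counted from the complex of the two partners.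

What does it cost to bend each partner into shape? The electronic distortion energy of partner A at B3LYP-D3(BJ)/def2-SVP in the gas phase, 10.2 kcal/mol, and that of partner B, 10.3 kcal/mol, are about the same.

How high is the barrier? The calculation arrives at a barrier in electronic energy above the complex of the two partners at ωB97M-V/def2-TZVP//B3LYP-D3(BJ)/def2-SVP in the gas phase that comes to 15.2 kcal/mol.

And where does the step end? The ring stands at a -52.7 kcal/mol reaction energy in electronic energy between the minima at the two ends of the path at ωB97M-V/def2-TZVP//B3LYP-D3(BJ)/def2-SVP in the gas phase.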